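`O=[C:2]1[CH:1]=[CH:5][C@@H:9]1Oc1ccccc1`

Start with C2-C9, C2-C1, C1-C5 and C5-C9, the four bonds you have to watch in this reaction: `O=[C:2]1[CH:1]=[CH:5][C@@H:9]1Oc1ccccc1>>O=[C:2]=[CH:1]/[CH:5]=[CH:9]/Oc1ccccc1`. The step drawn here, read from left to right, is an electrocyclic ring opening of a cyclobutenone to a vinylketene. What do you have on the left? You have a four-membered ring of C2, C1, C5 and C9. C2 carries the carbonyl oxygen, C1 and C5 carry one hydrogen each and share the double bond of the ring, and C9 carries one hydrogen and the oxygen of the phenoxy group. C9 is drawn as a stereocentre. What has to go? C2-C9 breaks, and the ring opens. What do you get on the right? You get an open chain that runs C2, C1, C5, C9. C2-C1 rises to a double bond, and C2 now has two double bonds, one to oxygen and one to C1. C1-C5 drops to a single bond. C5-C9 rises to a double bond, and across it the phenoxy oxygen is drawn trans to C1. Barriers are told in electronic energy, at B3LYP-D3(BJ)/def2-SVP; every barrier is taken from the reactant at its lowest located minimum; the geometries are those optimised in the gas phase, and a solvent model enters by single-point energies on them. This step's barrier stands at 21.8 kcal/mol in the gas phase and at 22.9 kcal/mol in a conductor-like polarizable continuum model of acetonitrile; that makes a shift of +1.1 kcal/mol. Looking at all 919 counted steps of this class, the median shift of the barrier is +1.4 kcal/mol; eight of ten lie between +0.4 kcal/mol and +2.1 kcal/mol; this step is one of the counted; it lies within that span. With a further step of the class in view, the estimate of the barrier in the conductor-like model of acetonitrile is the value in the gas phase plus 1.4 kcal/mol; the margin on that is 1.0 kcal/mol, the span's greatest distance from the median; no error of a continuum model is in that margin, only the spread of the shift; more than half of the median shift is margin here (1.0 kcal/mol of 1.4 kcal/mol): the direction carries to a further step, the size much less so. This step's barrier by the rule is 21.8 kcal/mol plus 1.4 kcal/mol, which is 23.2 kcal/mol; the calculation in the conductor-like model of acetonitrile gives 22.9 kcal/mol; the gap, 0.3 kcal/mol, lies inside the margin; without the 1.4 kcal/mol of the rule the gap is 1.1 kcal/mol.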